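`CCOc1cccc([C:6]#[N+:4][S-:5])c1.C[CH:3]=[CH2:1]`

In the nitrile sulfide, C6 carries the aryl ring with its ethoxy group in the meta position and is triple-bonded to N4, which bears the formal positive charge. N4 is bonded to S5, which bears the formal negative charge. In propene, C3 carries the methyl group and is double-bonded to C1, the methylene end. The reaction as drawn is `CCOc1cccc([C:6]#[N+:4][S-:5])c1.C[CH:3]=[CH2:1]>>CCOc1cccc([C:6]2=[N:4][S:5][CH2:1][C@@H:3]2C)c1`. The step drawn here, read from left to right, is a 1,3-dipolar cycloaddition of a nitrile sulfide to an alkene. Two bonds form, C6-C3 and S5-C1. C3-C1 drops to a single bond, and C6-N4 drops to a double bond. The drawn product holds a five-membered ring.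

The forecaster judged that the nitrile sulfide would be a very reactive dipole with a small frontier gap toward simple alkenes. It reasoned that the pairing of C6 with C3 would be the less favoured regiochemistry. The ethoxy group was thought to perturb the dipole only modestly. The methyl group on C3 should add a slight cost at the forming bond. For the overall balance, the forecaster argued that two new sigma bonds would be made at the cost of two pi bonds. It expected the ring to relieve the charge separation of the high-energy dipole. The carbon-sulfur bond should temper the release of energy somewhat, but the instability of the starting dipole should outweigh that.

The question now is the height of the barrier. For the energies, the level is ωB97M-V/def2-TZVP//B3LYP-D3(BJ)/def2-SVP in the gas phase and the energies are given in electronic energy, unless something else is named; a barrier is counted from the separated molecules. The step faces a barrier in electronic energy above the separated molecules at ωB97M-V/def2-TZVP//B3LYP-D3(BJ)/def2-SVP in the gas phase that comes to 11.8 kcal/mol. The blind forecast of 13.0 kcal/mol for the barrier in electronic energy above the separated molecules at ωB97M-V/def2-TZVP//B3LYP-D3(BJ)/def2-SVP in the gas phase came out 1.2 kcal/mol too high, which counts as a hit.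

The two molecules also form a complex, and that minimum is a second starting point. From there the step faces a barrier in electronic energy above the complex of the two partners at ωB97M-V/def2-TZVP//B3LYP-D3(BJ)/def2-SVP in the gas phase that comes to 15.9 kcal/mol. The two zeros can also be set apart at the level of the geometries. Counted from the complex of the two partners the barrier in electronic energy at B3LYP-D3(BJ)/def2-SVP in the gas phase is 6.1 kcal/mol higher than counted from the separated molecules. One caution: in a basis of this size each partner borrows the other's basis functions once the two are close, which lowers the complex and the transition state by a few kcal/mol against the separated molecules (basis-set superposition).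

The next question is the level of theory, with all geometries kept. With the saddle point and the minima on both sides kept as optimised at B3LYP-D3(BJ)/def2-SVP, the barrier in electronic energy above the separated molecules in the gas phase comes to 7.2 kcal/mol at B3LYP-D3(BJ)/def2-SVP, 6.9 kcal/mol at B3LYP-D3(BJ)/6-31G(d), 12.3 kcal/mol at ωB97X-D/6-311+G(d,p), 10.7 kcal/mol at ωB97X-D/def2-SVP and 11.8 kcal/mol at ωB97M-V/def2-TZVP. For a change of basis alone, set against B3LYP-D3(BJ)/def2-SVP, B3LYP-D3(BJ)/6-31G(d)//B3LYP-D3(BJ)/def2-SVP moves the barrier, counted from the separated molecules, by 0.3 kcal/mol, which counts as about the same, both in electronic energy in the gas phase. For a change of functional, set against B3LYP-D3(BJ)/def2-SVP, ωB97X-D/def2-SVP//B3LYP-D3(BJ)/def2-SVP raises the barrier, counted from the separated molecules, by 3.6 kcal/mol, both in electronic energy in the gas phase. With a change of functional and basis, set against B3LYP-D3(BJ)/def2-SVP, ωB97X-D/6-311+G(d,p)//B3LYP-D3(BJ)/def2-SVP raises the barrier, counted from the separated molecules, by 5.1 kcal/mol, both in electronic energy in the gas phase.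

The path ends in the ring. It shows a reaction energy in electronic energy between the minima at the two ends of the path at ωB97M-V/def2-TZVP//B3LYP-D3(BJ)/def2-SVP in the gas phase that comes to -46.8 kcal/mol. The step also has a reaction energy in electronic energy between the minima at the two ends of the path at B3LYP-D3(BJ)/def2-SVP in the gas phase that comes to -37.1 kcal/mol. The calculation adds a reaction energy in electronic energy between the separate, relaxed molecules of the two sides at ωB97M-V/def2-TZVP//B3LYP-D3(BJ)/def2-SVP in the gas phase that comes to -50.9 kcal/mol. The blind forecast of -50.0 kcal/mol for the reaction energy in electronic energy between the separate, relaxed molecules of the two sides at ωB97M-V/def2-TZVP//B3LYP-D3(BJ)/def2-SVP in the gas phase came out 0.9 kcal/mol too high, which counts as a hit.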